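Boron, an allyl chain and a carbonyl group stand at the reacting atoms of `C1CO[B:6]([CH2:4][CH:2]=[CH2:5])O1.[CH2:8]=[O:1]>>C1CO[B:6]([O:1][CH2:8][CH2:5][CH:2]=[CH2:4])O1`. The step drawn here, read from left to right, is an allylboration of an aldehyde.

What sits on boron? In `[CH2:5]=[CH:2][CH2:4][B:6]1OCCO1`, B6 carries two oxygen atoms and one carbon, C4. The two oxygens belong to a five-membered ring with boron, and two methylene groups link them on the far side of that ring. C4 is a methylene group bonded to C2, a carbon with one hydrogen. C2 is joined by a double bond to C5, the methylene group at the end of the chain.

What does the other partner bring? The partner `[CH2:8]=[O:1]` is formaldehyde: C8 bears two hydrogens and a double bond to O1, and it carries no other group.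

Which bonds change? Two bonds form: C5-C8 forms, from the end of the chain to the carbonyl carbon, and B6-O1 forms, from boron to the carbonyl oxygen. One bond breaks: C4-B6 breaks. In the same step, C2-C4 rises to a double bond, C5-C2 drops to a single bond, and O1-C8 drops to a single bond. No bond of the five-membered ring changes, and both of its oxygens stay on B6.

What shape do the reacting atoms take at the saddle point? In the calculation, B6, O1, C8, C5, C2 and C4 form a ring of six atoms there, a chair.

What is new in `[CH2:4]=[CH:2][CH2:5][CH2:8][O:1][B:6]1OCCO1`? Boron now bears three oxygen atoms and no carbon, and O1 carries a chain of four carbons with a terminal double bond.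

Gas phase, electronic energies, barriers from the complex of the two partners; the geometries come from B3LYP-D3(BJ)/def2-SVP. The two molecules first bind to a complex that lies 9.1 kcal/mol below them at B3LYP-D3(BJ)/def2-SVP; the saddle point lies above that complex and 2.8 kcal/mol below the separated molecules: hence the barriers here count from the complex. One caution: in a basis of this size each partner borrows the other's basis functions once the two are close, which lowers the complex and the transition state by a few kcal/mol against the separated molecules (basis-set superposition).

This step's barrier reads 6.3 kcal/mol at B3LYP-D3(BJ)/def2-SVP and 8.2 kcal/mol at ωB97M-V/def2-TZVP, a move by +1.9 kcal/mol. Its class, 112 steps computed alike, has a median of +3.5 kcal/mol for that change, with eight of ten from +2.6 kcal/mol to +4.8 kcal/mol: this step lies under the lower end of that span. Add the class's median to a barrier at B3LYP-D3(BJ)/def2-SVP: in eight of ten or more of these steps the sum lay within 1.3 kcal/mol of the barrier at ωB97M-V/def2-TZVP; on a next step of the class allow for as much. On this step itself 6.3 kcal/mol with the median added gives 9.8 kcal/mol, 1.6 kcal/mol from the 8.2 kcal/mol at ωB97M-V/def2-TZVP: outside that allowance; taken as it is, the barrier at B3LYP-D3(BJ)/def2-SVP misses that at ωB97M-V/def2-TZVP by 1.9 kcal/mol; this step is one of the 112 steps counted.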